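Reactant end, two separate partners, no bond touched yet. The reaction as drawn: `[CH2:8]=[CH:1][O-:7].COC/[CH:3]=[CH:6]/[C:9](=O)OC>>COC[C@H:3]([CH2:8][CH:1]=[O:7])/[CH:6]=[C:9](\[O-])OC`.

Reading the left side. The small partner is `[CH2:8]=[CH:1][O-:7]`: two carbons, with C8 a bare methylene end double-bonded to C1, and C1 carrying the anionic oxygen O7. The other partner is `COC/[CH:3]=[CH:6]/[C:9](=O)OC`: an open chain with a double bond between C3 and C6. C3 carries the methoxymethyl group, and C6 carries C9, the carbonyl carbon of the methyl ester group. The right side is one molecule, `COC[C@H:3]([CH2:8][CH:1]=[O:7])/[CH:6]=[C:9](\[O-])OC`. There C3 holds four different things: a hydrogen, the methoxymethyl group, C6, and C8, which leads on to the aldehyde carbon C1. C6 is now double-bonded to C9, and C9 bears the anionic oxygen and the methoxy group.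

Notation: by bond order is meant the Wiberg bond order in the IAO basis, by charge the IAO charge.

Comparing the two sides atom by atom, one new bond is drawn, C8-C3, and no bond is drawn as breaking. Around it the drawing shifts: C8-C1 drops to a single bond, and C1-O7 rises to a double bond. On the other partner, C3-C6 drops to a single bond, C6-C9 rises to a double bond, and the bond from C9 to its carbonyl oxygen drops to a single bond.

The step drawn here, read from left to right, is a Michael addition of an enolate or phenolate through carbon.

Along the path the bonds change in one stage.

Conventions for all that comes: unless the sentence names something else, read every energy as electronic energy at B3LYP-D3(BJ)/ma-def2-SVP (with p functions on hydrogen) in a conductor-like polarizable continuum model of dimethyl sulfoxide and every barrier as measured from the complex of the two partners; the geometries were optimised in that medium too.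

Now watch C8 and C3, the two atoms of the new bond: at 27% of the stretch of the path in which the bonds change, the electronic energy at B3LYP-D3(BJ)/ma-def2-SVP (with p functions on hydrogen) in a conductor-like polarizable continuum model of dimethyl sulfoxide is 4.6 kcal/mol above the complex of the two partners, with C8-C3 at 2.58 Å (bond order 0.13).

Where does the transition state lie? The transition state is reached at 57% of the stretch of the path in which the bonds change.

How high does the path go there? The calculation gives a barrier of 6.8 kcal/mol above the complex of the two partners, in electronic energy at B3LYP-D3(BJ)/ma-def2-SVP (with p functions on hydrogen) in a conductor-like polarizable continuum model of dimethyl sulfoxide. Right beside it stands a barrier of 12.4 kcal/mol above the complex of the two partners, in electronic energy at ωB97M-V/def2-TZVP//B3LYP-D3(BJ)/ma-def2-SVP (with p functions on hydrogen) in a conductor-like polarizable continuum model of dimethyl sulfoxide.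

How far has the forming bond come at the transition state? Early or late is judged here by the bond order: the forming bond has come 39% of its way at the transition state (early under 40%, late over 60%), which makes it early; the place on the way, in per cent of the stretch, is a second measure.

And at what place on the stretch does the new bond pass the middle of its change? C8-C3 reaches half of its change at 64% of the stretch of the path in which the bonds change.

Keep reading the same two atoms, C8 and C3: at 75% of the stretch of the path in which the bonds change, the electronic energy at B3LYP-D3(BJ)/ma-def2-SVP (with p functions on hydrogen) in a conductor-like polarizable continuum model of dimethyl sulfoxide is 4.9 kcal/mol above the complex of the two partners, with C8-C3 at 1.96 Å (bond order 0.63).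

The path goes on beyond the point at 75% of that stretch: the energy there is still 11.2 kcal/mol above the minimum at the product end of the path.

The step as a whole comes out with a -6.3 kcal/mol reaction energy between the minima at the two ends of the path, in electronic energy at B3LYP-D3(BJ)/ma-def2-SVP (with p functions on hydrogen) in a conductor-like polarizable continuum model of dimethyl sulfoxide.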